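Start with what you can read off the drawing: `Cl/[CH:2]=[CH:8]\[CH:6]=[CH2:7].FC[CH:3]=[O:5]>>FC[C@@H:3]1[CH2:7][CH:6]=[CH:8][C@H:2](Cl)[O:5]1`. The chlorine sits on C2, one end of the diene, and C7 is the methylene end. On the aldehyde `[O:5]=[CH:3]CF`, C3 carries the fluoromethyl group and O5 is the carbonyl oxygen. Which bonds must change? Two bonds form, C7-C3 and C2-O5, and a ring of six atoms closes. C6-C8 rises to a double bond, C7-C6 and C8-C2 drop to single bonds, and C3-O5 drops to a single bond.

Now make the one change: swap the chlorine for a methoxy group and you have the diene `[CH2:7]=[CH:6]/[CH:8]=[CH:2]\OC`, with the same aldehyde. The group that varies stands directly on C2, an atom that gains a bond.

What did a blind forecast make of this? The forecaster reasoned that electron density should flow from the diene into the carbonyl. It reasoned that the barrier should respond mainly to how electron-rich the diene is. The forecaster expected the methoxy group to concentrate electron density at C7. It expected the group to support the positive character developing at C2 as well. The forecaster thought the chloro group would barely activate the diene. The forecaster concluded that the methoxy member would have the lower barrier, and it guessed a figure for the gap.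

Unless something else is named, an energy here is an electronic energy at ωB97M-V/def2-TZVP on geometries from B3LYP-D3(BJ)/def2-SVP in the gas phase and a barrier is counted from the separated molecules. The members are compared by their exo transition states, and the endo ones are left out. The blind forecast that the methoxy member would have the lower barrier holds: the barrier in electronic energy above the separated molecules at ωB97M-V/def2-TZVP//B3LYP-D3(BJ)/def2-SVP in the gas phase for the chloro member, 29.5 kcal/mol, is higher than that for the methoxy member, 19.1 kcal/mol. As for the size of the gap, the blind forecast of 5.0 kcal/mol for the gap by which the methoxy member would lie below the other, both barriers taken in electronic energy above the separated molecules at ωB97M-V/def2-TZVP//B3LYP-D3(BJ)/def2-SVP in the gas phase, came out 5.4 kcal/mol too small. From one member to the other, the barrier in electronic energy above the separated molecules at ωB97M-V/def2-TZVP//B3LYP-D3(BJ)/def2-SVP in the gas phase of the chloro member lies 10.4 kcal/mol above that of the methoxy member.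

What do you find at each transition state? By bond order is meant the Wiberg bond order in the IAO basis, by charge the IAO charge, at B3LYP-D3(BJ)/def2-SVP. Take C2-O5, the bond that closes on the atom carrying the varied group. C2-O5 has made 33% of its change in bond order at the transition state of the chloro member, and C2-O5 has made 28% of its change in bond order at the transition state of the methoxy member. Then look at C7-C3: the share of its change in bond order that C7-C3 has made at the transition state of the methoxy member, 50%, is larger than that at the transition state of the chloro member, 44%. How do the two new bonds stand within the methoxy member? At the transition state of the methoxy member, C2-O5 is less advanced than C7-C3. And where on the path do the transition states lie? The transition state is early in both members. Where does the step end? The reaction energy in electronic energy between the separate, relaxed molecules of the two sides at ωB97M-V/def2-TZVP//B3LYP-D3(BJ)/def2-SVP in the gas phase for the methoxy member, -34.7 kcal/mol, is lower than that for the chloro member, -30.4 kcal/mol.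

Now the charges on the reacting atoms. The two members are about the same in the charge on C7 and the charge on C3, all at the transition state. On C2, which carries the varied group, the charge on C2 at the transition state of the chloro member, -0.01 e, is more negative than that at the transition state of the methoxy member, 0.20 e. On O5, the carbonyl oxygen, the charge on O5 at the transition state of the chloro member, -0.44 e, is more positive than that at the transition state of the methoxy member, -0.51 e. Does that charge go along with the barrier in this pair?

In this pair the lower barrier in electronic energy above the separated molecules at ωB97M-V/def2-TZVP//B3LYP-D3(BJ)/def2-SVP in the gas phase goes with the more negative charge on O5 at the transition state.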